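The forecaster had only the drawn structures, the bonds that change, and the method to be used. It had no energy, no length and no bond order from the calculation. What it saw was the reactant `C[C:9](=[O:4])[C:8](C)(N)[C:3](C)=O` and the product `C/[C:9]([O:4][C:3](C)=O)=[C:8](/C)N`.

What do the drawings themselves say? C8 is a carbon with four substituents: a methyl group, an amino group and two acetyl groups. One acetyl group is attached through C3, the other through C9, and C9 bears the carbonyl oxygen O4. In the product the acetyl carbon C3 sits on O4. So C3-O4 forms and C3-C8 breaks. C9-O4 drops to a single bond, and C9-C8 rises to a double bond. The reacting atoms C3, C8, C9 and O4 make a ring of four atoms at the transition state.

What height did the forecaster give the barrier? The forecaster reasoned that a migration through a ring of four atoms would be costly in its geometry. It thought that the amino group on C8 should ease the stretching of the bond to C3. It also reasoned that the acetyl carbon would readily accept the incoming oxygen. From these two opposing considerations the forecaster concluded that the barrier should lie between an easy one and a prohibitive one.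

What lengths did it foresee? The forecaster pictured a fairly symmetric arrangement of the four atoms. The breaking bond was expected to be stretched beyond a normal single bond. The forming bond was expected to be short already, since the forecaster thought that such contacts between an acyl carbon and an oxygen form readily.

Where on the path did it put the saddle point? The forecaster assumed that the two bond changes would run roughly level, and it concluded that the transition state should be central.

Now the geometry from the calculation. The path starts with a C3-C8 distance of 1.56 Å at the reactant end of the path. The saddle point has C3-O4 at 1.91 Å and C3-C8 at 2.52 Å at the transition state, and it carries a single imaginary frequency of 250i cm-1. On the motion across the saddle, C3-O4 makes up 97% of the stretching of the two forming and breaking bonds in the imaginary mode. The new bond ends with a C3-O4 distance of 1.36 Å at the product end of the path.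

How far has each bond changed at that point? A convention is needed here: by bond order is meant the Wiberg bond order in the IAO basis, by charge the IAO charge, at B3LYP-D3(BJ)/def2-SVP. The calculation gives a C3-C8 bond order of 0.08 at the transition state and a C3-O4 bond order of 0.33. In terms of progress, C3-C8 stands at 93% of its change in bond order, whereas C3-O4 stands at 30% of its change in bond order. As for the sequence, C3-C8 is further along than C3-O4 at the transition state. The two bond changes thus lie further apart than in the forecaster's guess that they would run roughly level.

Where does the charge sit while the acetyl group is between its two partners? The calculation gives -0.41 e on O4 at the reactant end of the path and -0.60 e on O4 at the transition state. For the migrating carbon it gives 0.37 e on C3 at the reactant end of the path and 0.41 e on C3 at the transition state.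

How high is the climb? The energies need their convention as well: unless something else is named, an energy here is an electronic energy at ωB97M-V/def2-TZVP on geometries from B3LYP-D3(BJ)/def2-SVP in the gas phase, and a barrier is counted from the minimum at the reactant end of the path. The calculation gives a 55.3 kcal/mol barrier in electronic energy above the minimum at the reactant end of the path at ωB97M-V/def2-TZVP//B3LYP-D3(BJ)/def2-SVP in the gas phase. The two ends of the path are separated by a reaction energy of 1.8 kcal/mol in electronic energy between the minima at the two ends of the path at ωB97M-V/def2-TZVP//B3LYP-D3(BJ)/def2-SVP in the gas phase.

The verdicts come item by item. On the forming bond: the blind forecast of 1.85 Å for C3-O4 at the transition state came out 0.06 Å too short, which counts as a hit. On the breaking bond: the forecast of 2.05 Å for C3-C8 came out 0.47 Å too short. On the place of the saddle point along the path: the blind forecast that the transition state would be central does not hold: the saddle point is late. On the barrier: the blind forecast of 34.0 kcal/mol for the barrier in electronic energy above the minimum at the reactant end of the path at ωB97M-V/def2-TZVP//B3LYP-D3(BJ)/def2-SVP in the gas phase came out 21.3 kcal/mol too low.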